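`CO[C:3]1=[CH:4][C:6](=O)[C@@H:8]1CC#N>>CO/[C:3]([CH:4]=[C:6]=O)=[CH:8]/CC#N`

`CO[C:3]1=[CH:4][C:6](=O)[C@@H:8]1[Si](C)(C)C>>CO/[C:3]([CH:4]=[C:6]=O)=[CH:8]/[Si](C)(C)C`

As drawn, from left to right, either reaction is an electrocyclic ring opening of a cyclobutenone to a vinylketene.

Both reactants share a four-membered ring of C3, C4, C6 and C8. C3 carries a methoxy group and is joined by a double bond to C4, which carries one hydrogen. C6 is the carbonyl carbon. C8 is a saturated stereocentre with one hydrogen, bonded to both C3 and C6. The changes of bonding are the same in both reactions. The ring bond C6-C8 breaks, and no bond forms. C4-C3 drops to a single bond, while C6-C4 rises to a double bond and C3-C8 rises to a double bond. The one group that differs is the substituent on C8, an atom that loses its bond to C6. In the cyanomethyl member this substituent is a methylene carbon bearing a cyano group, attached to C8 through that methylene. In the trimethylsilyl member it is a silicon atom bearing three methyl groups, attached to C8 directly. Each product is an open-chain ketene in which C6 is doubly bonded to both its oxygen and C4, and C4 is singly bonded to C3. C3 keeps the methoxy group and is doubly bonded to C8, and C8 keeps its hydrogen and the varied group.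

One set of geometries, from the gas phase, serves both media; a gap is called only where it is larger than 1.0 kcal/mol; either member's barrier starts from the reactant at its lowest located minimum; the kind of energy and the level stay the same throughout: electronic energy, at B3LYP-D3(BJ)/def2-SVP. In the gas phase one finds a barrier of 27.2 kcal/mol for the cyanomethyl member and of 21.1 kcal/mol for the trimethylsilyl member: the trimethylsilyl member has the lower one, by 6.1 kcal/mol. The cyanomethyl member's barrier stands at 29.8 kcal/mol and the trimethylsilyl member's at 23.3 kcal/mol in a conductor-like polarizable continuum model of acetonitrile, a gap of 6.5 kcal/mol with the trimethylsilyl member as the lower. The change from the gas phase to the conductor-like model of acetonitrile moves the cyanomethyl member's barrier by +2.6 kcal/mol and the trimethylsilyl member's by +2.2 kcal/mol; with its sign, as the trimethylsilyl member's barrier less the cyanomethyl member's, the gap reads -6.1 kcal/mol and then -6.5 kcal/mol: a move of 0.4 kcal/mol. Across 350 counted pairs of 307 reactions in this class, by size, the median move is 1.4 kcal/mol for a barrier and 0.4 kcal/mol for a gap, and eight gaps of ten move by 0.7 kcal/mol or less; among the 237 pairs with a called gap in the gas phase the order is the same in the conductor-like model of acetonitrile for 213, the other way round for none and too close to call for 24; the count holds this pair too. Where a further pair of the class comes in, what the gap is in the gas phase serves as the estimate in the conductor-like model of acetonitrile, and 0.7 kcal/mol is what eight of ten keep within; a single barrier is another matter: its median move, 1.4 kcal/mol, is at least twice the gap's, 0.4 kcal/mol; these numbers leave aside how near the continuum model comes to the truth. With 0.4 kcal/mol, the move of this pair's gap lies within the 0.7 kcal/mol that eight of ten keep; the order of the two holds, with the trimethylsilyl member the lower in the gas phase as in the conductor-like model of acetonitrile.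

How often such an estimate holds was counted on some computed cases of the class; for further cases it may hold less often.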